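`C[N+:3]([C-:2](c1ccccc1F)[CH:5]=[CH2:8])=[CH2:1]>>C[N:3]1[C:2](c2ccccc2F)=[CH:5][CH2:8][CH2:1]1`

`COc1ccc([C-:2]([CH:5]=[CH2:8])[N+:3](C)=[CH2:1])cc1>>COc1ccc([C:2]2=[CH:5][CH2:8][CH2:1][N:3]2C)cc1`

One class holds both reactions shown: taken from left to right as drawn, either one is a 1,5-electrocyclisation of a C-vinyl azomethine ylide.

The 2-fluorophenyl member and the 4-methoxyphenyl member share one framework of labelled atoms: N3, which carries a methyl group, the methylene carbon C1, the carbon C2, and the vinyl carbons C5 and C8. On the left-hand side of each stands the open-chain ylide: N3 bears a formal positive charge and a double bond to C1, C2 bears a formal negative charge and is bonded to N3 and C5, and C5 is double-bonded to C8. On the right-hand side stands a neutral molecule with a five-membered ring that holds one nitrogen. The ring closes through C1-C8, a new bond that the left-hand side lacks. N3-C1 drops to a single bond, C5-C8 drops to a single bond, and C2-C5 rises to a double bond; both formal charges are gone. The one group that is changed sits on C2, an atom whose bonds change, on both sides of each reaction: in the 2-fluorophenyl member it is a phenyl ring with fluorine on the ring carbon next to the one bonded to C2, and in the 4-methoxyphenyl member a phenyl ring with a methoxy group on the ring carbon opposite that one.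

The level B3LYP-D3(BJ)/def2-SVP and the gas phase are common to the four reaction energies; reactants and products keep the structures optimised at B3LYP-D3(BJ)/def2-SVP, where their harmonic frequencies are computed as well; reaction energies are ranked with their signs, the more negative being the lower, and not ranked at 1.0 kcal/mol or less apart; for both members the reaction energy is taken between the reactant and the product, each at its lowest located minimum, right-hand side less left-hand side; free energy is meant at 298.15 K, with each molecule as an ideal gas at 1 atm. The 2-fluorophenyl member's reaction energy in electronic energy amounts to -36.6 kcal/mol, the 4-methoxyphenyl member's to -39.0 kcal/mol; the 4-methoxyphenyl member's reaction energy is the lower of the two, by 2.4 kcal/mol. The reaction energies in free energy are -34.1 kcal/mol (the 2-fluorophenyl member) and -36.2 kcal/mol (the 4-methoxyphenyl member): the 4-methoxyphenyl member is lower in reaction energy by 2.1 kcal/mol. The difference, the 4-methoxyphenyl member's reaction energy less the 2-fluorophenyl member's, is itself a reaction energy: that of a formal exchange, the 4-methoxyphenyl member's reaction run forwards and the 2-fluorophenyl member's run backwards. Between electronic energy and free energy the shifts in reaction energy are +2.5 kcal/mol for the 2-fluorophenyl member, +2.8 kcal/mol for the 4-methoxyphenyl member; with its sign, the difference is -2.4 kcal/mol before and -2.1 kcal/mol after the change, 0.3 kcal/mol apart. For 122 pairs from 78 reactions of the class, a pair's difference changes by a median of 0.3 kcal/mol, against 2.7 kcal/mol for a reaction energy alone, both as sizes; in eight pairs out of ten the change is 0.9 kcal/mol or less; for the 107 pairs that can be ranked in electronic energy, the ranking in free energy is the same in 100, reversed in none and too close to call in 7; this pair is part of that count. For one more pair from the class, estimate the difference in free energy by the one in electronic energy; eight times out of ten the two lie within 0.9 kcal/mol; of the 107 ranked pairs the ranking survives in 100; single reaction energies are shifted at least twice as much, 2.7 kcal/mol against 0.3 kcal/mol in the median; agreement between the two settings is counted; the accuracy of the harmonic treatment is a separate matter. For this pair the rule is off by 0.3 kcal/mol, a miss within the 0.9 kcal/mol that covers eight pairs in ten; and the 4-methoxyphenyl member keeps the lower reaction energy from electronic energy to free energy.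

How often such an estimate holds was counted on some computed cases of the class; for further cases it may hold less often.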